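Question: in the step `C/[N:4]=[N:5]/[N:6](C)[CH2:9]O>>C/[N:4]=[N+:5](/[N-:6]C)[CH2:9]O`, which bonds change between the labelled atoms, and how high is the barrier in two kinds of calculation?

Answer: the bond C9-N5 has to form and the bond C9-N6 has to break in this step. What is called its class here: steps of two public data sets, computed anew, whose bonds form, break and change in order between the same elements and in the same pattern as this one's.

The reactant is a triazene, an open chain of three nitrogen atoms, N4, N5 and N6, with no formal charge on any atom. N4 carries a methyl group and is joined to N5 by a double bond. N5 carries no group of its own: its neighbours are N4 and N6, and a single bond links it to N6. N6 is the branching point of the molecule, joined by single bonds to N5, to a second methyl group and to C9. C9 is the methylene carbon of a hydroxymethyl group: besides N6, it bears two hydrogens and the hydroxyl group.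

C9, N6 and N5 stand in a row, with N6 in the middle, and C9 passes from N6 to its neighbour N5. The hydroxymethyl group shifts as a whole: C9 keeps its two hydrogens and its hydroxyl group, and both methyl groups stay on their nitrogen atoms. No hydrogen changes its place in this step.

The product is an isomer of the reactant and is also an open chain. Its new bond is C9-N5: N5 now has three neighbours, N4, N6 and C9, and bears a formal positive charge, while N6 has N5 and its methyl group as neighbours and bears a formal negative charge. N4 and N5 are drawn with a double bond on both sides of the reaction.

Barriers from the minimum at the reactant end of the path, in electronic energy, in the gas phase, on geometries optimised at B3LYP-D3(BJ)/def2-SVP.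

74.0 kcal/mol at M06-2X/def2-TZVP, 73.1 kcal/mol at ωB97M-V/def2-TZVP: this step's barrier moves by -0.9 kcal/mol between the two.

Over 59 steps of the class, computed alike, that change has a median of -0.1 kcal/mol; its middle eight tenths run from -1.8 kcal/mol to +0.6 kcal/mol: this step lies inside that span.

The class's median move, -0.1 kcal/mol, is small: what counts on a next step of this class computed alike is the allowance: the barrier at M06-2X/def2-TZVP with the median added came within 1.7 kcal/mol of the barrier at ωB97M-V/def2-TZVP in eight of ten or more of these steps.

On this step itself 74.0 kcal/mol with the median added gives 73.9 kcal/mol, 0.8 kcal/mol from the 73.1 kcal/mol at ωB97M-V/def2-TZVP: within that allowance; with nothing added the two barriers lie 0.9 kcal/mol apart; this step is itself among the 59 steps counted.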